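At the reactant end of the path stands `C[C:9](=[CH2:7])[CH2:2][B-:3](F)(F)[N+:8](C)=[CH2:6]`. The step as a whole is drawn as `C[C:9](=[CH2:7])[CH2:2][B-:3](F)(F)[N+:8](C)=[CH2:6]>>C[C:9]([CH2:7][CH2:6][N:8](C)[B:3](F)F)=[CH2:2]`. The step drawn here, read from left to right, is a transfer of the allyl group from boron to the imine carbon within the adduct of an allylborane with an imine, over a ring of six, giving an aminoborane.

In the reactant, B3 carries two fluorines and a formal negative charge, and it is bonded to C2 and to N8. N8 carries a methyl group and a formal positive charge, and it is doubly bonded to the methylene carbon C6. C2 is a methylene carbon joined to C9, and C9 carries a methyl group and a double bond to the methylene end C7. The atoms C7, C9, C2, B3, N8 and C6 make an open chain with C7 and C6 at its two ends, so a bond between those ends closes a ring of six.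

The product is `[CH2:2]=[C:9](C)[CH2:7][CH2:6][N:8](C)[B:3](F)F`. In it, C7-C6 is a new bond and C2-B3 is lost. C9-C2 rises to a double bond, C7-C9 drops to a single bond, and N8-C6 drops to a single bond. The allyl fragment, C7, C9 and C2 with the methyl group on C9, is attached through C7 in the product and through C2 in the reactant. B3 keeps its two fluorines and its bond to N8, and neither of these two atoms carries a formal charge in the product.

The level is B3LYP-D3(BJ)/def2-SVP in the gas phase, the energies are given in electronic energy and a barrier is counted from the minimum at the reactant end of the path, unless something else is named. The bond orders are of Wiberg's kind, in the IAO basis.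

The atoms to watch are C7 and C6, the ends of the chain, and the bonded pair C2 and B3. Once 1% of the stretch of the path in which the bonds change lies behind, the electronic energy at B3LYP-D3(BJ)/def2-SVP in the gas phase has come to 4.3 kcal/mol above the minimum at the reactant end of the path; C7-C6 measures 2.78 Å (bond order 0.06), C2-B3 measures 1.67 Å (0.82).

Where does the transition state lie? The transition state comes at 45% of the stretch of the path in which the bonds change. The six atoms C7, C9, C2, B3, N8 and C6 stand there in a ring, in the shape of a boat.

How high does the transition state stand? The calculation gives an 11.1 kcal/mol barrier at B3LYP-D3(BJ)/def2-SVP in the gas phase, in electronic energy, above the minimum at the reactant end of the path. Beside it stands a 15.1 kcal/mol barrier at ωB97M-V/def2-TZVP//B3LYP-D3(BJ)/def2-SVP in the gas phase, in electronic energy, above the minimum at the reactant end of the path.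

Is this transition state early or late? Early or late is judged here by the bond orders: on average the two forming and breaking bonds have come 39% of their way at the transition state (early under 40%, late over 60%), which makes it early; the place on the way, in per cent of the stretch, is a second measure. The path runs in one stage.

C7 and C6, and C2 and B3, are again the atoms to read. Once 50% of the stretch of the path in which the bonds change lies behind, the electronic energy at B3LYP-D3(BJ)/def2-SVP in the gas phase has come to 10.8 kcal/mol above the minimum at the reactant end of the path; C7-C6 measures 2.04 Å (bond order 0.54), C2-B3 measures 1.91 Å (0.51). At 50% of that stretch the path is not yet at its end: the energy there lies 35.3 kcal/mol above the minimum at the product end of the path. The step has a reaction energy of -24.5 kcal/mol at B3LYP-D3(BJ)/def2-SVP in the gas phase, in electronic energy, between the minima at the two ends of the path.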